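How high is the barrier for `C[NH:8]/[N:6]=[C:5](/N)[CH:1](C)C>>C[CH2:1]C.C/[N:8]=[N:6]/[C-:5]=[NH2+]`, and what does the transition state of this step look like?

On a first look at these structures, the forecaster thought of a concerted fragmentation. Let us take that slowly and keep the drawing in front of us, because everything the forecaster had came from there. On the left, N8 carries H8 and a methyl group and is bonded to N6. N6 is double-bonded to C5. C5 carries an amino group and also C1, the middle carbon of the isopropyl group. On the right, the former H8 sits on C1 in propane, and the other fragment is drawn with N8 double-bonded to N6, a negative charge on C5 and a positive charge on the neighbouring nitrogen. So one bond forms and two break: C1-H8 forms, C1-C5 breaks and N8-H8 breaks in the same step, and N8-N6 rises to a double bond, as does the bond from C5 to the amino nitrogen, while C5-N6 drops to a single bond.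

Now the forecaster's reasoning about the cost. The forecaster reasoned that the carbon-carbon bond to C1 would be strong and unactivated. The forecaster argued that C1 would have no polarization favouring delivery of the hydrogen. The forecaster judged that C5 would have to end as a formal carbene, even with help from its amino group. The forecaster concluded that these three points would fix the barrier, and it gave a figure for it. The forecaster pictured a central transition state. There, N8-H8 should be moderately stretched, and the new C1-H8 should still be long.

With that in mind, we can turn to the calculation. What follows is electronic energy at ωB97M-V/def2-TZVP on geometries from B3LYP-D3(BJ)/def2-SVP in the gas phase wherever nothing else is named, with each barrier counted from the minimum at the reactant end of the path. Start with the two ends of the step, which are separated by a reaction energy of 48.9 kcal/mol in electronic energy between the minima at the two ends of the path at ωB97M-V/def2-TZVP//B3LYP-D3(BJ)/def2-SVP in the gas phase. Next comes the climb itself, and here three methods are worth setting side by side. On the geometries optimised at B3LYP-D3(BJ)/def2-SVP, the saddle point's and those of the minima on both sides, the barrier in electronic energy above the minimum at the reactant end of the path in the gas phase comes to 77.4 kcal/mol at B3LYP-D3(BJ)/def2-SVP, 86.9 kcal/mol at M06-2X/def2-TZVP and 86.5 kcal/mol at ωB97M-V/def2-TZVP. The blind forecast of 52.0 kcal/mol for the barrier in electronic energy above the minimum at the reactant end of the path at ωB97M-V/def2-TZVP//B3LYP-D3(BJ)/def2-SVP in the gas phase came out 34.5 kcal/mol too low.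

Let us go on to the geometry, one bond at a time. Take the bond that gives up H8. The optimised structures have N8-H8 measuring 1.02 Å at the reactant end of the path and N8-H8 measuring 1.28 Å at the transition state. The forecast of 1.25 Å for N8-H8 came out 0.03 Å too short, which counts as a hit.

Now look at the carbon that receives this hydrogen. The optimised structures have C1-H8 measuring 1.10 Å at the product end of the path and C1-H8 measuring 1.40 Å at the transition state. The forecast of 1.50 Å for C1-H8 came out 0.10 Å too long, which counts as a hit.

The carbon-carbon bond is still to be looked at. Its two values in the optimised structures are C1-C5 measuring 1.52 Å at the reactant end of the path and C1-C5 measuring 2.40 Å at the transition state.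

Lengths tell only part of the story, so we also need a measure of bonding and of charge. The bond orders are of Wiberg's kind, in the IAO basis and the charges are IAO charges, at B3LYP-D3(BJ)/def2-SVP. The saddle point carries a bond order of 0.44 for C1-H8 at the transition state and a bond order of 0.47 for N8-H8. Beside these stand a bond order of 0.28 for C1-C5 and a bond order of 1.31 for N8-N6. Now follow the migrating hydrogen and the nitrogen it comes from. The hydrogen has a charge of 0.21 e on H8 at the reactant end of the path and a charge of 0.18 e on H8 at the transition state. The nitrogen has a charge of -0.27 e on N8 at the reactant end of the path and a charge of -0.21 e on N8 at the transition state.

That leaves the question of how far each bond has come. C1-H8 has made 47% of its change in bond order. N8-H8 has made 49% of its change in bond order. C1-C5 has made 71% of its change in bond order. On average the three forming and breaking bonds stand at 56% of their change in bond order, and the step has a synchronicity of 0.86 at the transition state. The path runs in one stage. The blind forecast that the transition state would be central holds: this is a central transition state.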